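`C1COC([S@:9]([S:5][CH3:7])=[O:6])O1`

The bonds to be made and broken, H7-O6, H7-C7 and S5-S9, stand in the labelled reaction `C1COC([S@:9]([S:5][CH3:7])=[O:6])O1>>[CH2:7]=[S:5].C1COC([S:9][OH:6])O1`. As drawn, from left to right, this step is a syn elimination of a thiosulfinate over five centres, giving a thiocarbonyl compound and a sulfenic acid. The reactant is a single molecule built on a dioxolane ring, five-membered with two oxygen atoms, and the ring carbon between those oxygens carries a sulfinyl sulfur. That sulfur is S9, a stereocentre as drawn, with O6 as its doubly bonded oxygen and S5 as its sulfur partner. S5 bears the methyl group of C7, and H7 is one of the three hydrogens on C7. Two molecules stand on the product side. One is thioformaldehyde, made of C7, S5 and the two hydrogens left on C7. The other is the dioxolanyl sulfenic acid, in which S9 is bonded to O6 and O6 carries the former H7. New on the product side is H7-O6, the oxygen-hydrogen bond of the acid. Gone are H7-C7 and S5-S9. C7-S5 rises to a double bond. S9 and O6 are joined by a double bond on the left and a single bond on the right, and S9 has no stereodescriptor on the right. The two reaction energies told here are taken between the separate, relaxed molecules of the two sides, as the product side's energy less the reactant side's; throughout this class one molecule becomes two; the geometries, the harmonic frequencies and the energies all come from one level, B3LYP-D3(BJ)/def2-SVP in the gas phase; free energies are for ideal gases at 298.15 K, each species at 1 atm. For this step the calculation gives a reaction energy of 23.0 kcal/mol in electronic energy and of 8.9 kcal/mol in free energy: its correction is -14.1 kcal/mol. -11.9 kcal/mol is the entropy term by itself: splitting one molecule into two trades vibration for translation and rotation; the rest of the correction, -2.2 kcal/mol, is zero-point energy and thermal enthalpy. Taking every class together, over 8,144 computed steps in which one molecule becomes two, none larger than 24 non-hydrogen atoms, the median of the corrections is -15.1 kcal/mol and four in five fall between -17.1 kcal/mol and -13.3 kcal/mol; without a class to go by, the estimate is the electronic reaction energy less 15.1 kcal/mol, give or take 2.0 kcal/mol. That margin comes from the steps counted, most of which lose a small molecule, and does not hold for every class: many steps that split a molecule take off about 18 kcal/mol. Among 83 counted steps of this class the median correction is -14.2 kcal/mol; -15.4 kcal/mol to -13.5 kcal/mol holds four in five; the step told here stands inside that range. Knowing the class sharpens the estimate: take 14.2 kcal/mol off the electronic reaction energy of a further step to reach the one in free energy, margin 1.2 kcal/mol, as far as that range reaches from the median; it is the correction's spread that the margin measures: how accurate the reaction energy is at this level is another matter. Worked on this step, the rule by the count of molecules gives 7.9 kcal/mol; computed: 8.9 kcal/mol; 1.0 kcal/mol apart, inside the count's margin of 2.0 kcal/mol. With the class known, 23.0 kcal/mol less 14.2 kcal/mol comes to 8.8 kcal/mol, which leaves 0.1 kcal/mol to the computed 8.9 kcal/mol, inside the class's margin of 1.2 kcal/mol; here the class's rule comes nearer.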